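Exam question: what is "the barrier" of the step `CCC[CH2:7][OH:6].COCC[CH:9]=[O:8]>>CCC[CH:7]=[O:6].COCC[CH2:9][OH:8]`?

H7-C7 and O6-H6 break, while H7-C9 and H6-O8 form. H7 passes from carbon to carbon, from C7 to C9, and H6 passes from oxygen to oxygen, from O6 to O8. C7-O6 rises to a double bond and C9-O8 drops to a single bond, so the alcohol becomes a carbonyl compound and the carbonyl compound becomes an alcohol. The step drawn here, read from left to right, is an uncatalysed transfer of two hydrogens from an alcohol to a carbonyl group.

How high is the saddle point of this exchange? What becomes of that figure when the kind of energy is changed? And what becomes of it when the same geometries go to other levels?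

For the height itself, what follows is electronic energy at ωB97M-V/def2-TZVP on geometries from B3LYP-D3(BJ)/def2-SVP in the gas phase, with each barrier counted from the separated molecules, wherever nothing else is named. The calculation gives a 25.9 kcal/mol barrier at ωB97M-V/def2-TZVP//B3LYP-D3(BJ)/def2-SVP in the gas phase, in electronic energy, above the separated molecules.

Zero-point energy is the first step away from the bare electronic energy, and here the saddle point has a 23.4 kcal/mol barrier at ωB97M-V/def2-TZVP//B3LYP-D3(BJ)/def2-SVP in the gas phase, in electronic energy with zero-point energy, above the separated molecules. Enthalpy comes next, with a 22.7 kcal/mol barrier at ωB97M-V/def2-TZVP//B3LYP-D3(BJ)/def2-SVP in the gas phase, in enthalpy, above the separated molecules. Free energy in its harmonic form brings a 35.9 kcal/mol barrier at ωB97M-V/def2-TZVP//B3LYP-D3(BJ)/def2-SVP in the gas phase, in free energy (harmonic, 1 atm), above the separated molecules.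

The treatment of low modes after Grimme gives each vibration an entropy between that of a harmonic oscillator and that of a free rotor, closer to the rotor the softer the vibration, while zero-point energy and enthalpy stay harmonic. This treatment yields a 37.0 kcal/mol barrier at ωB97M-V/def2-TZVP//B3LYP-D3(BJ)/def2-SVP in the gas phase, in free energy (low modes after Grimme, 1 atm), above the separated molecules. A change of standard state then brings a 35.1 kcal/mol barrier at ωB97M-V/def2-TZVP//B3LYP-D3(BJ)/def2-SVP in the gas phase, in free energy (low modes after Grimme, 1 M), above the separated molecules. Its harmonic counterpart is a 34.0 kcal/mol barrier at ωB97M-V/def2-TZVP//B3LYP-D3(BJ)/def2-SVP in the gas phase, in free energy (harmonic, 1 M), above the separated molecules.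

Now the level of theory, with the structures kept: the barrier in electronic energy above the separated molecules in the gas phase, always with the saddle point and the minima on both sides as optimised at B3LYP-D3(BJ)/def2-SVP, comes to 17.2 kcal/mol at B3LYP-D3(BJ)/def2-SVP, 24.9 kcal/mol at M06-2X/6-311+G(d,p), 24.7 kcal/mol at M06-2X/def2-TZVP, 24.7 kcal/mol at ωB97X-D/def2-TZVP and 25.9 kcal/mol at ωB97M-V/def2-TZVP. Set against the level of the geometries themselves, in electronic energy in the gas phase, the change from B3LYP-D3(BJ)/def2-SVP to M06-2X/6-311+G(d,p)//B3LYP-D3(BJ)/def2-SVP raises the barrier, counted from the separated molecules, by 7.7 kcal/mol. With the other basis set for that functional, in electronic energy in the gas phase, the change from B3LYP-D3(BJ)/def2-SVP to M06-2X/def2-TZVP//B3LYP-D3(BJ)/def2-SVP raises the barrier, counted from the separated molecules, by 7.5 kcal/mol. The remaining comparison has the same form: in electronic energy in the gas phase, the change from B3LYP-D3(BJ)/def2-SVP to ωB97X-D/def2-TZVP//B3LYP-D3(BJ)/def2-SVP raises the barrier, counted from the separated molecules, by 7.5 kcal/mol.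

Where does the step lead? The step ends with a -1.1 kcal/mol reaction energy at ωB97M-V/def2-TZVP//B3LYP-D3(BJ)/def2-SVP in the gas phase, in electronic energy, between the minima at the two ends of the path. The geometry level gives a -0.8 kcal/mol reaction energy at B3LYP-D3(BJ)/def2-SVP in the gas phase, in electronic energy, between the minima at the two ends of the path.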